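`OC[c:5]1[n:4][n:11][cH:7][n:1][n:10]1.C[C:6]#[CH:2]`

What is the barrier of the step drawn below, and how does its value move with the kind of energy, the level and the medium? In the six-membered ring, C5 carries the hydroxymethyl group and C7 carries a hydrogen. C5 has N4 and N10 as ring neighbours, and C7 has N11 and N1. On the alkyne, C6 carries the methyl group and C2 carries a hydrogen. The step as drawn is `OC[c:5]1[n:4][n:11][cH:7][n:1][n:10]1.C[C:6]#[CH:2]>>C[C:6]1=[CH:2][C@H:7]2[N:11]=[N:4][C@:5]1(CO)[N:10]=[N:1]2`. As drawn, from left to right, this step is a Diels-Alder reaction of an azine with an alkyne. C5-C6 and C7-C2 form.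

The forecaster reasoned that the ring would use its low-lying empty orbital and the alkyne its filled one. The forecaster judged that propyne would be only a mild partner. It reasoned that joining the methyl-bearing C6 to C5 would raise the barrier somewhat. The forecaster thought that the weak stabilisation of the ring would cost little to lose. It expected a clearly downhill reaction.

For the numbers, the level is ωB97M-V/def2-TZVP//B3LYP-D3(BJ)/def2-SVP in the gas phase, the energies are given in electronic energy and a barrier is counted from the separated molecules, unless something else is named. The calculation places the saddle point at a barrier of 16.5 kcal/mol at ωB97M-V/def2-TZVP//B3LYP-D3(BJ)/def2-SVP in the gas phase, in electronic energy, above the separated molecules. The blind forecast of 24.0 kcal/mol for the barrier in electronic energy above the separated molecules at ωB97M-V/def2-TZVP//B3LYP-D3(BJ)/def2-SVP in the gas phase proved 7.5 kcal/mol too high.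

Zero-point energy brings a barrier of 18.4 kcal/mol at ωB97M-V/def2-TZVP//B3LYP-D3(BJ)/def2-SVP in the gas phase, in electronic energy with zero-point energy, above the separated molecules. Next comes a barrier of 17.3 kcal/mol at ωB97M-V/def2-TZVP//B3LYP-D3(BJ)/def2-SVP in the gas phase, in enthalpy, above the separated molecules. Free energy then gives a barrier of 31.2 kcal/mol at ωB97M-V/def2-TZVP//B3LYP-D3(BJ)/def2-SVP in the gas phase, in free energy (harmonic, 1 atm), above the separated molecules. Treating the low modes separately gives a barrier of 31.0 kcal/mol at ωB97M-V/def2-TZVP//B3LYP-D3(BJ)/def2-SVP in the gas phase, in free energy (low modes after Grimme, 1 atm), above the separated molecules. The standard state of a free energy for dissolved molecules is a unit molar concentration of each species. On that footing the harmonic treatment gives a barrier of 29.3 kcal/mol at ωB97M-V/def2-TZVP//B3LYP-D3(BJ)/def2-SVP in the gas phase, in free energy (harmonic, 1 M), above the separated molecules. The last free energy is a barrier of 29.1 kcal/mol at ωB97M-V/def2-TZVP//B3LYP-D3(BJ)/def2-SVP in the gas phase, in free energy (low modes after Grimme, 1 M), above the separated molecules.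

Turning to the level, keeping the structures of the saddle point and of the minima on both sides as B3LYP-D3(BJ)/def2-SVP gave them, the barrier in electronic energy above the separated molecules in the gas phase is 10.9 kcal/mol at B3LYP-D3(BJ)/def2-SVP, 15.3 kcal/mol at B3LYP-D3(BJ)/def2-TZVP, 16.2 kcal/mol at M06-2X/def2-TZVP, 16.6 kcal/mol at ωB97X-D/6-311+G(d,p) and 16.5 kcal/mol at ωB97M-V/def2-TZVP.

Solvent comes last. In one medium, going from the gas phase to the SMD (solvation model based on density) continuum model of acetonitrile at B3LYP-D3(BJ)/def2-SVP, in electronic energy, raises the barrier, counted from the separated molecules, by 3.1 kcal/mol. In the other, going from the gas phase to the SMD (solvation model based on density) continuum model of toluene at B3LYP-D3(BJ)/def2-SVP, in electronic energy, raises the barrier, counted from the separated molecules, by 3.5 kcal/mol.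

What remains is where the step leads. The step has a reaction energy of -40.6 kcal/mol at ωB97M-V/def2-TZVP//B3LYP-D3(BJ)/def2-SVP in the gas phase, in electronic energy, between the separate, relaxed molecules of the two sides. The blind forecast of -21.0 kcal/mol for the reaction energy in electronic energy between the separate, relaxed molecules of the two sides at ωB97M-V/def2-TZVP//B3LYP-D3(BJ)/def2-SVP in the gas phase proved 19.6 kcal/mol too high. The path has a reaction energy of -34.8 kcal/mol at ωB97M-V/def2-TZVP//B3LYP-D3(BJ)/def2-SVP in the gas phase, in electronic energy, between the minima at the two ends of the path.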